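In the nitrone `C=CC[N+:3](=[CH2:6])[O-:9]`, N3 bears an allyl group and is bonded to the methylene carbon C6 and to the oxygen O9; N3 carries the formal positive charge and O9 the formal negative one. The alkene `[CH2:5]=[C:1](C)CC` has a methylene end, C5, and a carbon C1 that bears a methyl group and an ethyl group. The reaction as drawn for this ethyl member is `C=CC[N+:3](=[CH2:6])[O-:9].CC[C:1](C)=[CH2:5]>>C=CC[N:3]1[CH2:6][C@:1](C)(CC)[CH2:5][O:9]1`. Two bonds form, C6-C1 and O9-C5, and a ring of five atoms closes through N3, C6, C1, C5 and O9. C6-N3 drops to a single bond, and C1-C5 drops to a single bond.

The one change is made on C1, an atom that gains a bond: the ethyl group is replaced by the methoxymethyl group of `[CH2:5]=[C:1](C)COC`. Its ether oxygen is joined to C1 through one methylene carbon.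

The forecaster reasoned that the two alkenes were alike at the reacting carbon. It concluded that any difference had to come from the pendant group. The forecaster thought the ethyl group would be a plain donor and nothing else. The forecaster expected the methoxymethyl group to withdraw weakly by induction, and that alone would slightly raise the barrier. The forecaster reasoned that the ether oxygen could come close to polarised carbon-hydrogen bonds of the nitrone, and that such contacts would outweigh the inductive penalty. The forecaster concluded that the methoxymethyl alkene would have the lower barrier, and that the inductive effect would take back part of the gain.

Unless something else is named, barriers are counted from the separated molecules and given in electronic energy, in the gas phase, at ωB97M-V/def2-TZVP//B3LYP-D3(BJ)/def2-SVP. On the order of the two members, the blind forecast that the methoxymethyl member would have the lower barrier holds: the barrier in electronic energy above the separated molecules at ωB97M-V/def2-TZVP//B3LYP-D3(BJ)/def2-SVP in the gas phase for the methoxymethyl member, 13.6 kcal/mol, is lower than that for the ethyl member, 16.6 kcal/mol. As for the size of the gap, the blind forecast of 1.2 kcal/mol for the gap by which the methoxymethyl member would lie below the other, both barriers taken in electronic energy above the separated molecules at ωB97M-V/def2-TZVP//B3LYP-D3(BJ)/def2-SVP in the gas phase, came out 1.8 kcal/mol too small, which counts as a hit. In the calculation, the barrier in electronic energy above the separated molecules at ωB97M-V/def2-TZVP//B3LYP-D3(BJ)/def2-SVP in the gas phase of the methoxymethyl member lies 3.0 kcal/mol below that of the ethyl member.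

The two transition states come next. The bond orders are of Wiberg's kind, in the IAO basis and the charges are IAO charges, at B3LYP-D3(BJ)/def2-SVP. The changed group stands on C1, and C6-C1 is the bond to ask about, then O9-C5. The charges on C6, O9, C1 and C5 come next, and then how evenly the two forming bonds change. The two members are about the same in the mean share of their change in bond order that the two forming bonds have made, the charge on C6, the charge on O9, the charge on C1, the charge on C5 and the synchronicity, all at the transition state. The transition state is early in both members.

The products are `C=CC[N:3]1[CH2:6][C@:1](C)(CC)[CH2:5][O:9]1` and `C=CC[N:3]1[CH2:6][C@:1](C)(COC)[CH2:5][O:9]1`, each with C1 as a ring carbon bearing the methyl group and the varied group. For where the step ends, the reaction energy in electronic energy between the separate, relaxed molecules of the two sides at ωB97M-V/def2-TZVP//B3LYP-D3(BJ)/def2-SVP in the gas phase for the methoxymethyl member, -34.3 kcal/mol, is lower than that for the ethyl member, -32.1 kcal/mol. The barrier in electronic energy above the separated molecules at B3LYP-D3(BJ)/def2-SVP in the gas phase for the ethyl member, 11.2 kcal/mol, is higher than that for the methoxymethyl member, 8.1 kcal/mol.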